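`CC(C)[SiH2:5][C:6](C)=[O:8]`

The bond to make is Si5-O8 and the bond to break is Si5-C6, in the reaction `CC(C)[SiH2:5][C:6](C)=[O:8]>>CC(C)[SiH2:5][O:8][C:6]C`. The step drawn here, read from left to right, is a 1,2-shift of silicon from carbon to oxygen in an acylsilane.

The reactant is a small neutral molecule with no ring and no formal charge on any atom. At its centre stands a carbonyl group, with C6 joined to O8 by a double bond. C6 has three neighbours: O8, a methyl group and Si5. O8 has C6 as its one neighbour. Si5 has four neighbours: C6, two hydrogens and the central carbon of an isopropyl group. Si5 and O8 both hang on C6 and share no bond in the reactant.

The three atoms that carry the change are Si5, C6 and O8. In the same step Si5-C6 breaks, Si5-O8 forms, and C6-O8 drops to a single bond. No bond inside the isopropyl group or the methyl group changes as drawn, and the two hydrogens stay on Si5.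

The new bond in the product places O8 between Si5 and C6. O8 now bears two single bonds, one to each of these atoms. Si5 again has four neighbours, with O8 in the place of C6. C6 now bears the methyl group and O8, two neighbours and no hydrogen, with no formal charge drawn on it. Counting atoms on the two sides gives the same set, so the product is an isomer of the reactant, and it too has no ring.

Both barriers are electronic energies in the gas phase, counted from the reactant at its lowest located minimum, on geometries from B3LYP-D3(BJ)/def2-SVP. +0.8 kcal/mol: by so much this step's barrier moves from B3LYP/def2-SVP, 35.8 kcal/mol, to B3LYP-D3(BJ)/def2-SVP, 36.6 kcal/mol. Among the 81 steps of its class computed alike the median move is +1.3 kcal/mol; between +0.6 kcal/mol and +2.1 kcal/mol lie eight of ten: this step lies inside that span. In eight of ten or more of these steps the class's median, added to the barrier at B3LYP/def2-SVP, gave the barrier at B3LYP-D3(BJ)/def2-SVP to within 0.8 kcal/mol: on a next step of the class computed alike allow for that much. For this step too the sum came within the allowance: 37.1 kcal/mol, 0.5 kcal/mol from its barrier at B3LYP-D3(BJ)/def2-SVP; with nothing added the two barriers lie 0.8 kcal/mol apart; this step is one of the 81 steps counted.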